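The non-hydrogen atoms of the bonds that change carry their labels in `C[CH2:5][C@@H:4](O)[CH2:6][OH:7]>>C/[CH:5]=[CH:4]\O.[O:7]=[CH2:6].[H][H]`. The steps classed with this one are steps that start from one molecule, taken from two public data sets and computed anew; they share one pattern of bonds with it: a hydrogen-hydrogen bond forms, a carbon-carbon bond breaks, a carbon-hydrogen bond breaks, a hydrogen-oxygen bond breaks, a carbon-carbon single bond becomes a double bond and a carbon-oxygen single bond becomes a double bond. In the steps of one class the same bonds change and the same ones share an atom; the members have at most 8 non-hydrogen atoms. The reactant is a four-carbon diol, a chain of a methyl group, C5, C4 and C6, with hydroxyl groups on the neighbouring carbons C4 and C6. C5 is a methylene carbon that carries H5 and is joined to the methyl group. C4 is a stereocentre bearing a hydroxyl group and one hydrogen, and it is joined to C5 and C6. C6 is a methylene end whose oxygen, O7, holds H7. One molecule gives three. C4-C6 breaks and cuts the chain. C5-H5 and O7-H7 break as well, and H5 and H7 leave as dihydrogen through the new H5-H7 bond. The fragment from C6 and O7 is formaldehyde, in which C6-O7 rises to a double bond. The fragment from C5 and C4 is an enol: C5-C4 rises to a double bond, C5 now bears the methyl group and one hydrogen, and the methyl and hydroxyl groups stand cis across that bond. At the saddle point the reacting atoms H5, H7, O7, C6, C4 and C5 form a ring of six atoms. Both barriers are electronic energies in the gas phase, counted from the minimum at the reactant end of the path, on geometries from B3LYP-D3(BJ)/def2-SVP. 86.8 kcal/mol at B3LYP/def2-SVP, 85.1 kcal/mol at B3LYP-D3(BJ)/def2-SVP: this step's barrier moves by -1.7 kcal/mol between the two. Over 42 steps of the class, computed alike, that change has a median of -1.5 kcal/mol; its middle eight tenths run from -1.9 kcal/mol to -1.1 kcal/mol: this step lies inside that span. The barrier at B3LYP-D3(BJ)/def2-SVP of a next step computed alike is estimated by its barrier at B3LYP/def2-SVP with the class's median added, give or take 0.4 kcal/mol: it held in eight of ten or more of these steps. With nothing added this step's barrier at B3LYP/def2-SVP lies 1.7 kcal/mol from the one at B3LYP-D3(BJ)/def2-SVP; the class's median brings it to 85.3 kcal/mol, which is 0.2 kcal/mol off: within the allowance. This step belongs to the 42 steps counted. B3LYP-D3(BJ)/def2-SVP puts this step's barrier too low: on the same geometries ωB97M-V/def2-TZVP gives 95.2 kcal/mol.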